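`C[CH:9]=[O:8].C[C:6](N)=[CH2:2]`

Note to self: start at the reacting atoms. On the aldehyde side, C9 is a carbonyl carbon carrying a methyl group and a hydrogen, with O8 as its oxygen. On the other side, C6 is an alkene carbon carrying a methyl group and an amino group, and its double-bond partner C2 is a methylene end. As drawn, the reaction is `C[CH:9]=[O:8].C[C:6](N)=[CH2:2]>>C[C@@H:9]1[O:8][CH2:2][C@:6]1(C)N`. A carbon-carbon bond forms, a carbon-oxygen bond forms, a carbon-carbon double bond becomes a single bond and a carbon-oxygen double bond becomes a single bond: this pattern the step shares with the other members of its class, steps that start from two molecules, all from a public data set, all recomputed alike. In the steps of one class the same bonds change and the same ones share an atom; the members have at most 10 non-hydrogen atoms.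

The partners are acetaldehyde, `C[CH:9]=[O:8]`, and a primary enamine, `[CH2:2]=[C:6](C)N`, each with one double bond. Two bonds form between the molecules, each joining an end of one double bond to an end of the other. C6-C9 forms and links the two methyl-bearing carbons. C2-O8 forms and links the carbonyl oxygen to the methylene end. C6-C2 drops to a single bond, and C9-O8 drops to a single bond. New in the product, `C[C@@H:9]1[O:8][CH2:2][C@:6]1(C)N`, is a four-membered ring of one oxygen and three carbons, an oxetane. C9 now bears O8, C6, a methyl group and a hydrogen; C6 bears C9, C2, a methyl group and an amino group; C2 bears O8 and C6 as a ring methylene. The drawing gives C6 and C9 each a defined configuration.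

The geometries come from B3LYP-D3(BJ)/def2-SVP; the barriers, electronic energies in the gas phase, count from the separated molecules. The barrier of this step: 67.0 kcal/mol at M06-2X/def2-TZVP; 66.3 kcal/mol at ωB97M-V/def2-TZVP; the move, -0.7 kcal/mol. Over 193 steps of the class, computed alike, that change has a median of -1.5 kcal/mol; its middle eight tenths run from -2.3 kcal/mol to -0.9 kcal/mol: this step lies over the upper end of that span. The barrier at ωB97M-V/def2-TZVP of a next step computed alike is estimated by its barrier at M06-2X/def2-TZVP with the class's median added, give or take 0.8 kcal/mol: eight of ten or more of the counted steps lay inside. This step's own two misses: 0.7 kcal/mol with nothing added, 0.8 kcal/mol with the median added (65.5 kcal/mol against 66.3 kcal/mol); the second is within the allowance; for this one step adding the median widens the miss; the allowance is the longer of the span's two sides from the median, so a step beyond the end nearer the median can still lie within the allowance. This step is one of the 193 steps counted.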